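The bonds to make and break in `c1ccc([C:1]([CH:2]=[C:10]=[O:4])=[O:3])cc1.C[C:6]#[C:7]C>>C[c:6]1[o:3][c:1](-c2ccccc2)[cH:2][c:10](=[O:4])[c:7]1C`: O3-C6 and C10-C7 are the two that form, and every other change sits in bonds that stay in place. As drawn, from left to right, this step is a [4+2] cycloaddition of an alpha-oxoketene with an alkyne to a 4H-pyran-4-one.

Start with the oxoketene, `c1ccc([C:1]([CH:2]=[C:10]=[O:4])=[O:3])cc1`. Reading along its chain: a phenyl ring sits on C1, C1 carries the ketone oxygen O3 and is joined to C2, C2 bears one hydrogen and is doubly bonded to the ketene carbon C10, and C10 is doubly bonded to O4. The four atoms O3, C1, C2 and C10 make up the stretch that has to bridge the alkyne, with O3 and C10 as its two ends. The alkyne is `C[C:6]#[C:7]C`: C6 and C7 are triply bonded, and each carries one methyl group. Both alkyne carbons bear the same group, and the labels are what tell them apart here.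

O3 goes onto C6 and C10 goes onto C7. Within the old skeleton, O3-C1 drops to a single bond, C1-C2 rises to a double bond and C2-C10 drops to a single bond. The triple bond C6-C7 becomes a double bond. What is new in `C[c:6]1[o:3][c:1](-c2ccccc2)[cH:2][c:10](=[O:4])[c:7]1C` is a six-membered ring of O3, C1, C2, C10, C7 and C6. O3 is now the ring oxygen between C1 and C6, C1 still bears the phenyl ring, C6 and C7 each bear their methyl group, and C10 bears O4 as a carbonyl oxygen.

Gas phase, electronic energies, barriers from the separated molecules; the geometries come from B3LYP-D3(BJ)/def2-SVP. This step's barrier is 20.3 kcal/mol at B3LYP/def2-SVP and 13.5 kcal/mol at B3LYP-D3(BJ)/def2-SVP: it moves by -6.8 kcal/mol. Its class, 47 steps computed alike, has a median of -5.9 kcal/mol for that change, with eight of ten from -7.9 kcal/mol to -5.5 kcal/mol: this step lies inside that span. Add the class's median to a barrier at B3LYP/def2-SVP: in eight of ten or more of these steps the sum lay within 2.0 kcal/mol of the barrier at B3LYP-D3(BJ)/def2-SVP; on a next step of the class allow for as much. Held against this step: the sum, 14.4 kcal/mol, lies 0.9 kcal/mol from the barrier at B3LYP-D3(BJ)/def2-SVP, 13.5 kcal/mol: inside the allowance. B3LYP-D3(BJ)/def2-SVP puts this step's barrier too low: on the same geometries ωB97M-V/def2-TZVP gives 21.0 kcal/mol.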